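Amino groups stand on two of the reacting carbons in the step `C/C=[C:4](C)/[C:9](=[CH:8]/N)[NH2:3]>>C/C=[C:4](\C)[CH:8](N)[C-:9]=[NH2+:3]`. Sorted by what happens to the bonds, this step stands with steps that start from one molecule, from a public data set, recomputed at one level, in which likewise a carbon-carbon bond forms, a carbon-carbon bond breaks, a carbon-nitrogen single bond becomes a double bond and a carbon-carbon double bond becomes a single bond. For the class it counts which bonds change and which of them share an atom, nothing else in the molecule; no member has more than 10 non-hydrogen atoms. The reactant is a neutral open-chain diene whose two carbon-carbon double bonds are linked through C4-C9. C9 carries the amino group of N3, and its double bond joins it to C8, which bears one hydrogen and the second amino group. C4 carries a methyl group, and its double bond joins it to an unlabelled carbon bearing a further methyl group and one hydrogen. Across the step, C9-C4 breaks and the new bond C4-C8 forms: the alkenyl carbon C4 is bonded to C9 in the reactant and to C8 in the product. C9-C8 drops to a single bond, and C9-N3 rises to a double bond. At the saddle point, C4, C8 and C9 form a three-membered ring, and N3 lies outside it. In the product, C8 bears the alkenyl group beside its hydrogen and amino group. C9 has two neighbours, C8 and N3, with no hydrogen, and bears a formal negative charge; N3, with its two hydrogens, bears a formal positive charge. In this class one molecule passes through the saddle point; level, geometries and harmonic frequencies: B3LYP-D3(BJ)/def2-SVP; an ideal gas, 298.15 K, 1 atm; barriers count from the minimum at the reactant end of the path. A Gibbs free energy of activation adds to the electronic barrier the changes in zero-point energy, thermal enthalpy and, times minus the temperature, entropy. In electronic energy the barrier is 61.7 kcal/mol, in free energy 59.8 kcal/mol: this step's correction comes to -1.9 kcal/mol. Over 110 counted steps of the class: a median correction of -1.6 kcal/mol, -2.5 kcal/mol to -0.8 kcal/mol for four in five; this step's correction lies inside that range. A margin of 0.9 kcal/mol around the electronic barrier less 1.6 kcal/mol took in at least four in five of these steps: keep it for a further step. For this step the median correction gives 60.1 kcal/mol, the computed barrier 59.8 kcal/mol: a gap of 0.3 kcal/mol, inside the margin.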